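Which bonds change in the step `C/[C:9](=[CH:5]/[C:2](C(F)(F)F)=[O:4])[O:3][C:6](=O)C1OCCO1>>C[C:9](/[CH:5]=[C:2](/C(F)(F)F)[O:4][C:6](=O)C1OCCO1)=[O:3]`, what stands at the reacting atoms, and how does its barrier stand at two levels of theory among the steps of its class? O4-C6 has to be made and O3-C6 has to be broken. The step drawn here, read from left to right, is a 1,5-shift of an acyl group between the two oxygens of an enol ester of a 1,3-dicarbonyl compound. In the reactant, C6 is the carbonyl carbon of the acyl group and is held by O3, the single-bonded oxygen on C9. C6 carries its own carbonyl oxygen, which takes no part in the change, and a saturated five-membered ring of three carbons and two oxygens; the ring carbon joined to C6 stands between both ring oxygens. C9 bears a methyl group beside O3 and is double-bonded to C5, which bears one hydrogen. C5 is joined by a single bond to C2, the carbonyl carbon of a ketone, and C2 carries the trifluoromethyl group and the doubly bound O4. As drawn, O3 and C2 stand on one side of the double bond between C5 and C9, and the methyl group on the other. The chain O3, C9, C5, C2, O4 links the oxygen that holds C6 to the oxygen that receives it. Along that chain every bond changes its order in the same step. C9-O3 rises to a double bond. C5-C9 drops to a single bond. C2-C5 rises to a double bond. O4-C2 drops to a single bond. In the product, C9 is a ketone carbon with the methyl group and O3 as its carbonyl oxygen, and C2 bears the trifluoromethyl group and O4, which now holds the acyl group. As drawn, O4 and C9 stand on one side of the new double bond between C2 and C5, and the trifluoromethyl group on the other. Both barriers are electronic energies in the gas phase, counted from the reactant at its lowest located minimum, on geometries from B3LYP-D3(BJ)/def2-SVP. -1.1 kcal/mol: by so much this step's barrier moves from B3LYP/def2-SVP, 11.7 kcal/mol, to B3LYP-D3(BJ)/def2-SVP, 10.6 kcal/mol. The 160 steps of its class computed alike show -0.1 kcal/mol in the median for that change, eight of ten between -1.7 kcal/mol and +0.3 kcal/mol: this step lies inside that span. A small median move, -0.1 kcal/mol: on a next step of this class computed alike allow for 1.6 kcal/mol around the barrier at B3LYP/def2-SVP with the median added: so near the sum came to the barrier at B3LYP-D3(BJ)/def2-SVP in eight of ten or more of these steps. Held against this step: the sum, 11.6 kcal/mol, lies 1.0 kcal/mol from the barrier at B3LYP-D3(BJ)/def2-SVP, 10.6 kcal/mol: inside the allowance.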